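`COC(OC)[n:9]1[n:3][c:7](-c2ccccc2)[o:6][c:1]1=O`

A dimethoxymethyl group sits on N9 of the five-membered ring, a phenyl group sits on C7, and an exocyclic carbonyl oxygen sits on C1, while N3 and O6 carry no substituent. The step as drawn is `COC(OC)[n:9]1[n:3][c:7](-c2ccccc2)[o:6][c:1]1=O>>COC(OC)[N-:9][N+:3]#[C:7]c1ccccc1.O=[C:1]=[O:6]`. As drawn, from left to right, this step is a loss of carbon dioxide from a 1,3,4-oxadiazol-2(3H)-one to a nitrile imine.

Starting at N9, the ring runs through N3, C7, O6 and C1 and closes back on N9. The two nitrogen atoms are neighbours, and O6 stands between C7 and C1. C1 is the carbonyl carbon, bonded to N9, O6 and the exocyclic oxygen. C7 is bonded to N3, O6 and a carbon of the phenyl group. The carbon attached to N9 outside the ring bears two methoxy groups and one hydrogen. Two ring bonds break in this step: C7-O6 and N9-C1. C1 and O6 stay bonded to each other, as do N3 and N9, and the ring comes apart into two fragments. One fragment is the chain of N9, N3 and C7, which keeps the dimethoxymethyl and phenyl groups. The other is O6 and C1 with the exocyclic oxygen, which leaves as `O=[C:1]=[O:6]`, where C1-O6 rises to a double bond. In `COC(OC)[N-:9][N+:3]#[C:7]c1ccccc1`, C7-N3 rises to a triple bond, N3 carries a formal positive charge, and N9 carries a formal negative charge.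

Both barriers are electronic energies in the gas phase, counted from the reactant at its lowest located minimum, on geometries from B3LYP-D3(BJ)/def2-SVP. From B3LYP/def2-SVP to B3LYP-D3(BJ)/def2-SVP this step's barrier goes from 52.0 kcal/mol to 52.1 kcal/mol: by +0.1 kcal/mol. Among the 54 steps of its class computed alike the median move is +0.1 kcal/mol; between -0.1 kcal/mol and +0.2 kcal/mol lie eight of ten: this step lies inside that span. Between B3LYP/def2-SVP and B3LYP-D3(BJ)/def2-SVP the class's median move is small, +0.1 kcal/mol: on a next step of this class computed alike it is the allowance that counts: 0.2 kcal/mol around the barrier at B3LYP/def2-SVP with the median added, as in eight of ten or more of these steps. For this step the sum is 52.1 kcal/mol and the barrier at B3LYP-D3(BJ)/def2-SVP 52.1 kcal/mol: 0.0 kcal/mol apart, within the allowance; without the median added the miss is 0.1 kcal/mol; this step is one of the 54 steps counted.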